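Which groups sit on or next to the reacting atoms of `C[CH2:2][CH2:3][N:1](O)[N:7]=[O:5]>>O[N:1]=[CH2:3].C[CH2:2][N:7]=[O:5]`? In the reactant, N1 bears three groups: a hydroxyl group, the propyl chain through C3, and N7, which carries O5 by a double bond. N1 has three single bonds and no hydrogen. C3 is a methylene between N1 and C2, and C2 is a methylene between C3 and the terminal methyl group. All atoms are drawn neutral.

A class means here the same pattern of bonds that form, break or change their order, between the same elements; its members are steps of two public data sets, computed anew.

Which bonds break? Two: C3-C2 and N1-N7. These two bonds stand at the two ends of C3-N1, the one on carbon and the other on nitrogen. The oxygen of the hydroxyl group stands on N1 throughout and has none of the bonds that change. Each methylene keeps its two hydrogens, and the methyl group keeps its three; a bond to hydrogen has no part in this step.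

Which atoms make up the ring at the saddle point? Four of the five labelled atoms form it: C2, C3, N1 and N7. O5 lies outside that ring, on N7.

What is new in the products? C2-N7 forms, and C3-N1 rises to a double bond. One molecule gives two: `[CH2:3]=[N:1]O`, in which C3 is a terminal methylene double-bonded to N1 and N1 bears the hydroxyl group, and `C[CH2:2][N:7]=[O:5]`, in which N7 bears an ethyl group through C2. The double bond between N7 and O5 is drawn on both sides of the reaction.

Counted from the minimum at the reactant end of the path: electronic energies, gas phase, geometries from B3LYP-D3(BJ)/def2-SVP throughout.

77.4 kcal/mol at M06-2X/def2-TZVP, 76.2 kcal/mol at ωB97M-V/def2-TZVP: this step's barrier moves by -1.2 kcal/mol between the two.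

Of its class 48 steps are computed alike: for them that move has a median of -1.0 kcal/mol, and eight of ten lie between -1.9 kcal/mol and 0.0 kcal/mol: this step lies inside that span.

What to allow for on a next step of this class computed alike: 1.0 kcal/mol around the barrier at M06-2X/def2-TZVP with the class's median added, as in eight of ten or more of these steps.

For this step too the sum came within the allowance: 76.4 kcal/mol, 0.2 kcal/mol from its barrier at ωB97M-V/def2-TZVP; taken as it is, the barrier at M06-2X/def2-TZVP misses that at ωB97M-V/def2-TZVP by 1.2 kcal/mol; this step is one of the 48 steps counted.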